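Good morning, everyone; here is today's step on the board: `C1=C[C@@H:9]([OH:1])[C@@H:4]([CH3:7])C1>>C(=C/[CH:9]=[O:1])/C[CH2:4][CH3:7]`. What does a forecaster think at the first look, with no number in hand? The forecaster pictured a retro-ene fragmentation with an extra hydrogen shift embedded in it. The forecaster reasoned that O1, H1, C7, H7, C4 and C9 would close into a ring of six atoms at the transition state.

Read the drawing with me before we go on. The reactant is a five-membered ring with one alkene in it. C9 carries the hydroxyl group, O1 with its hydrogen H1. C4, the ring neighbour of C9, carries the methyl group, whose carbon is C7 and one of whose hydrogens is H7. The product is an open chain with an aldehyde at C9. Which bonds must change? O1-H1, C7-H7 and C4-C9 break, C7-H1 and C4-H7 form, and C9-O1 rises to a double bond. Atom by atom: H1 moves from O1 to C7, H7 moves from C7 to C4, and the ring opens between C4 and C9.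

How high should the climb be? The forecaster reasoned that a strong carbonyl bond at C9-O1 would be the driving force. It argued that the lost carbon-carbon sigma bond and two hydrogens moved over carbon would stand against that gain. The forecaster judged that C7 would have no heteroatom assistance and that any charge separation would be poorly stabilized. The forecaster concluded that this double hydrogen transfer should be costlier than an ordinary retro-ene step.

And the stretched bonds? The forecaster mistook O1-H1 for the weakest link to stretch, though an alcohol O-H bond is in fact stronger than a primary alkyl C-H bond. It argued that C7-H7 should be the more extended of the two because that bond would, on this mistaken ranking, be stronger and would feed a poorly prepared acceptor. What about the position of the transition state along the path? The forecaster judged that the overall reaction would be close to thermoneutral, and it concluded that the transition state should lie central.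

Now open the calculation. Before any energy, a word on the convention: barriers are counted from the minimum at the reactant end of the path; unless something else is named they are given in electronic energy, in the gas phase, at ωB97M-V/def2-TZVP//B3LYP-D3(BJ)/def2-SVP. The calculation gives a barrier of 99.7 kcal/mol in electronic energy above the minimum at the reactant end of the path at ωB97M-V/def2-TZVP//B3LYP-D3(BJ)/def2-SVP in the gas phase. The blind forecast of 72.0 kcal/mol for the barrier in electronic energy above the minimum at the reactant end of the path at ωB97M-V/def2-TZVP//B3LYP-D3(BJ)/def2-SVP in the gas phase was 27.7 kcal/mol too low.

Next, the saddle point itself. It has a single imaginary frequency of 1575i cm-1, and the path runs in one stage. Where does the motion sit? O1-H1 makes up 35% of the stretching of the several forming and breaking bonds in the imaginary mode, and C7-H1 makes up 32% of the stretching of the several forming and breaking bonds in the imaginary mode. C7-H7 makes up 17% of the stretching of the several forming and breaking bonds in the imaginary mode, and C4-H7 makes up 12% of the stretching of the several forming and breaking bonds in the imaginary mode. For the ring bond, C4-C9 makes up 3% of the stretching of the several forming and breaking bonds in the imaginary mode.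

Turn to the distances, starting on the oxygen side. In the optimised structure we have O1-H1 measuring 0.97 Å at the reactant end of the path and O1-H1 measuring 1.29 Å at the transition state. The forecast of 1.22 Å for O1-H1 was 0.07 Å too short, which counts as a hit. Now the methyl group: the computed geometry has C7-H7 measuring 1.10 Å at the reactant end of the path and C7-H7 measuring 1.33 Å at the transition state. The forecast of 1.38 Å for C7-H7 was 0.05 Å too long, which counts as a hit. And the two incoming hydrogens? C7-H1 at the transition state, 1.29 Å, and C4-H7, 1.28 Å, are about the same, and along the path C7-H1 and C4-H7 change together. Where do the new bonds finish? The path shows C7-H1 measuring 1.10 Å at the product end of the path and C4-H7 measuring 1.10 Å. The ring bond has C4-C9 measuring 1.57 Å at the reactant end of the path and C4-C9 measuring 1.96 Å at the transition state.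

How far has each bond come? Here you need bond orders, and charges are IAO charges and bond orders are Wiberg bond orders in the IAO basis, at B3LYP-D3(BJ)/def2-SVP. At the carbonyl you read a C9-O1 bond order of 1.34 at the transition state. Among the bonds that break, the bond order of O1-H1 at the transition state, 0.37, is smaller than that of C4-C9, 0.53, and the bond order of C4-C9 at the transition state, 0.53, is larger than that of C7-H7, 0.38. For the bonds that form, the bond order of C7-H1 at the transition state, 0.52, is larger than that of C4-H7, 0.45. Now the progress of each: O1-H1 has made 57% of its change in bond order at the transition state, and C7-H7 has made 61% of its change in bond order. C7-H1 has made 54% of its change in bond order, and C4-H7 has made 47% of its change in bond order. The ring bond completes the set: C4-C9 has made 44% of its change in bond order. Set beside that ring bond, at the transition state, C7-H7 is further along than C4-C9, and C4-H7 and C4-C9 are about equally far along at the transition state. The several forming and breaking bonds have made 52% of their change in bond order on average at the transition state, with a synchronicity of 0.93 at the transition state. On the position of the transition state, the blind forecast that the transition state would be central holds: the transition state is central.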